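Which bonds have to be made and broken in `CC(=O)[C:7](/[CH:5]=[N:1]/C)=[CH:9]/[O:4][C:3](C)=O>>CC(=O)/[C:7](=[CH:5]/[N:1](C)[C:3](C)=O)[CH:9]=[O:4]`? N1-C3 forms, and O4-C3 breaks.

The step drawn here, read from left to right, is a 1,5-shift of an acyl group from oxygen to nitrogen.

What is the molecule on the left? It is an open chain that holds an enol acetate and an imine. O4 joins C3, the carbonyl carbon of an acetyl group, to C9, a vinyl carbon with one hydrogen. C9 is double-bonded to C7. C7 carries a second acetyl group, a ketone, and is singly bonded to C5. C5 bears one hydrogen and is double-bonded to N1, and N1 carries a methyl group.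

What is the molecule on the right? It is an open-chain enamide that also holds an aldehyde and a ketone. N1 is now bonded to three carbons: its methyl carbon, C3 and C5. O4 has become the aldehyde oxygen on C9, and it has no bond to C3.

How do the bonds between N1 and O4 change as drawn? N1-C5 drops to a single bond. C5-C7 rises to a double bond. C7-C9 drops to a single bond. C9-O4 rises to a double bond.

One set of geometries, optimised at B3LYP-D3(BJ)/def2-SVP, serves both levels; a reaction energy is the difference between the reactant and the product, each at its lowest located minimum; the comparison is of electronic energies in the gas phase.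

This step's reaction energy reads -10.9 kcal/mol at B3LYP-D3(BJ)/def2-SVP and -9.5 kcal/mol at B3LYP-D3(BJ)/def2-TZVP; that is a shift of +1.4 kcal/mol.

Over 156 counted steps of this class, the median shift is +1.5 kcal/mol and eight of ten fall between +0.6 kcal/mol and +2.4 kcal/mol; this step, one of those counted, lies inside that span.

For a further step in this class, add 1.5 kcal/mol to its reaction energy at B3LYP-D3(BJ)/def2-SVP to estimate the one at B3LYP-D3(BJ)/def2-TZVP; the margin is 0.9 kcal/mol, as far as that span reaches from the median; what the margin covers is the shift's spread among the counted steps, not the error of either level.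

Worked on this step, -10.9 kcal/mol plus 1.5 kcal/mol makes -9.4 kcal/mol; the calculation at B3LYP-D3(BJ)/def2-TZVP has -9.5 kcal/mol, 0.1 kcal/mol away, inside the margin.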